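`CC(=O)O[C:9]1=[CH:4][C@:6](C)([C:8](C)=O)[CH:3]=[CH:2]1`

Bonds to track: C8-C4 has to form and C8-C6 has to break. The reaction as drawn, labels on, is `CC(=O)O[C:9]1=[CH:4][C@:6](C)([C:8](C)=O)[CH:3]=[CH:2]1>>CC(=O)O[C:9]1=[CH:2][CH:3]=[C:6](C)[C@H:4]1[C:8](C)=O`. The step drawn here, read from left to right, is a [1,5]-sigmatropic shift of an acyl group around a cyclopentadiene ring.

Start with the reactant, `CC(=O)O[C:9]1=[CH:4][C@:6](C)([C:8](C)=O)[CH:3]=[CH:2]1`. It has a ring of five carbon atoms, joined in the order C9, C4, C6, C3, C2 and back to C9. One double bond lies between C9 and C4, the other between C2 and C3. C6 is the ring atom outside both double bonds. It is a quaternary carbon, carrying a methyl group and an acetyl group. C8 is the carbonyl carbon of that acetyl group, so C8 has its own methyl group and its carbonyl oxygen, and the bond to the ring is C8-C6.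

Next, what sits around the reacting atoms. C4, the neighbour of C6 that receives the acetyl group, carries one hydrogen. C9, the next ring atom along from C4, bears an acetoxy group through its oxygen. C3, the other neighbour of C6, carries one hydrogen, and so does C2.

Now the product, `CC(=O)O[C:9]1=[CH:2][CH:3]=[C:6](C)[C@H:4]1[C:8](C)=O`. C8 is bonded to C4, which carries the acetyl group and its hydrogen and is now the ring atom outside both double bonds. C6 keeps its methyl group and has no hydrogen. The acetoxy group stays on C9. The five ring atoms remain joined in the same cycle, and no hydrogen changes its carbon.

The four ring bonds change as well. C6-C3 rises to a double bond, and C9-C2 rises to a double bond. C4-C9 drops to a single bond, and C2-C3 drops to a single bond. The ring double bonds therefore lie between C9 and C2 and between C3 and C6 in the product. The drawn stereocentre is C6 in the reactant and C4 in the product. The acetyl group has moved from the carbon bearing the methyl group to the carbon next to the one bearing the acetoxy group.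

At B3LYP-D3(BJ)/def2-SVP in the gas phase: electronic energies, counted from the minimum at the reactant end of the path; a bond's progress is the share made of its change in Wiberg bond order between the path's two ends. 22.7 kcal/mol up to the saddle point, -5.7 kcal/mol from end to end of the path. The saddle point in numbers: C8-C4 1.94 Å (bond order 0.40) and C8-C6 1.96 Å (bond order 0.40). On the mean the two forming and breaking bonds have come 49% of their way at the saddle point; the 97 steps of its class computed alike show a median of 50%, eight of ten between 48% and 52%: this step lies at the lower edge of that span, within a point of its end. Of these steps the half with a reaction energy of -1.7 kcal/mol or under has its saddle points at a median of 49%, the other half at 50%: within a point of each other: in this class the two halves do not part; this step is of the half with the lower reaction energies. Three classes computed alike, in the order of their median reaction energies, each with that median and with the median of how far the bonds have come at its saddle points: an intramolecular Diels-Alder reaction, 333 steps: -36.3 kcal/mol, 35%; a Claisen-type [3,3]-sigmatropic rearrangement of an allyl vinyl or allyl aryl ether, sulfide or amine, 2,118 steps: -16.3 kcal/mol, 44%; this step's class, 97 steps: -1.7 kcal/mol, 50%. Eight of ten or more of the steps of this step's class keep within 2 points of its median; allow for as much on a next step of the class.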